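Let me read the drawing. The reaction is `[O:5]=[CH2:6].[H]/N=[CH:7]/[CH:3](C)[NH:1]O>>C/[CH:3]=[N:1]/O.[H]/N=[CH:7]/[CH2:6][OH:5]`. One partner, `[CH2:6]=[O:5]`, is a plain carbonyl: O5 sits doubly bonded on C6, and C6 carries two hydrogens. The other partner is `[H]/N=[CH:7]/[CH:3](C)[NH:1]O`. C3 carries a methyl group and one hydrogen. It is bonded to N1 on one side and to C7 on the other. N1 carries a hydroxyl group and H1. C7 carries one hydrogen and is doubly bonded to a nitrogen that has its own hydrogen.

Now the right-hand side. `C/[CH:3]=[N:1]/O` keeps the methyl group on C3 and the hydroxyl group on N1. `[H]/N=[CH:7]/[CH2:6][OH:5]` keeps the double bond between C7 and its nitrogen, C7 is joined to C6, and O5 holds the former H1.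

I list the changes. Two bonds form: C6-C7 and O5-H1. Two bonds break: C7-C3 and H1-N1. C3-N1 rises to a double bond. C6-O5 drops to a single bond. So C7 passes from C3 to C6, and H1 passes from N1 to O5. I walk the atoms round: C6, C7, C3, N1, H1, O5, and back to C6. That is a ring of six reacting atoms.

I fix my terms now. Energies are given in electronic energy at B3LYP-D3(BJ)/def2-SVP in the gas phase, unless something else is named, and a barrier is counted from the complex of the two partners. By bond order is meant the Wiberg bond order in the IAO basis.

Now I walk the path. I keep my eyes on C6 and C7, and on H1 between N1 and O5. 26% into the stretch of the path in which the bonds change, the electronic energy at B3LYP-D3(BJ)/def2-SVP in the gas phase stands at 34.9 kcal/mol above the complex of the two partners; C6-C7 is 2.11 Å long (bond order 0.21), O5-H1 is 1.58 Å long (0.11), C7-C3 is 1.71 Å long (0.82), H1-N1 is 1.04 Å long (0.79).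

Where does the transition state lie? The transition state comes at 51% of the stretch of the path in which the bonds change. Judged by how far the bond changes have come, the transition state is central.

How high does it stand? The calculation gives a 49.7 kcal/mol barrier in electronic energy above the complex of the two partners at B3LYP-D3(BJ)/def2-SVP in the gas phase. Next to that stands a 58.4 kcal/mol barrier in electronic energy above the complex of the two partners at ωB97M-V/def2-TZVP//B3LYP-D3(BJ)/def2-SVP in the gas phase.

Which of the two new bonds has come further at the transition state? C6-C7 is further along than O5-H1 at the transition state. And how does H1 stand between N1 and O5 there? H1-N1 and O5-H1 are about equally far along at the transition state. Along the path the bonds change in one stage.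

Next I look at C7 and C3 again, and at the former H1 on O5. 75% into the stretch of the path in which the bonds change, the electronic energy at B3LYP-D3(BJ)/def2-SVP in the gas phase stands at 27.6 kcal/mol above the complex of the two partners; C6-C7 is 1.68 Å long (bond order 0.89), O5-H1 is 1.00 Å long (0.67), C7-C3 is 2.10 Å long (0.20), H1-N1 is 1.49 Å long (0.21). In the calculation, the point at 75% of that stretch is not the path's end: its energy stands 38.4 kcal/mol above the minimum at the product end of the path. Over the whole step the computed result is a reaction energy in electronic energy between the minima at the two ends of the path at B3LYP-D3(BJ)/def2-SVP in the gas phase that comes to -10.8 kcal/mol.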